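In `FC(F)C[C:1]#[CH:5].C[S:7][OH:3]>>C[S@@:7]([C:1](CC(F)F)=[CH2:5])=[O:3]`, the bonds C5-H3 and C1-S7 have to be made and O3-H3 has to be broken.

As drawn, from left to right, this step is a syn addition of a sulfenic acid to an alkyne over five centres, giving the vinyl sulfoxide.

What do the two molecules bring to these bonds? The alkyne `[CH:5]#[C:1]CC(F)F` is terminal: C5 carries one hydrogen and is triple-bonded to C1, and C1 carries a methylene group linked to a carbon with two fluorines. The sulfenic acid `C[S:7][OH:3]` has a methyl group on S7, and S7 is singly bonded to O3, which carries H3.

What is new in the product `[CH2:5]=[C:1](CC(F)F)[S@:7](C)=[O:3]`? C5-C1 is a double bond there. C5 is a terminal methylene carbon, with the former H3 beside its own hydrogen. C1 bears S7 and the fluorinated chain. S7 bears C1 and a double bond to O3.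

Measured from the separated molecules, the two barriers share one level, B3LYP-D3(BJ)/def2-SVP, which also gave geometries and harmonic frequencies; each gas counts as ideal, 1 atm, 298.15 K; in this class two molecules meet at the saddle point.

A Gibbs free energy of activation adds to the electronic barrier the changes in zero-point energy, thermal enthalpy and, times minus the temperature, entropy.

This step shows 7.2 kcal/mol as electronic barrier and 17.7 kcal/mol in free energy, hence a correction of +10.5 kcal/mol.

+12.6 kcal/mol is the entropy term by itself: where two molecules moved and turned freely, one unit does so at the saddle point, and the rest has become vibration.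

338 of this class's steps give a median correction of +10.7 kcal/mol; their middle four fifths span +9.4 kcal/mol to +12.2 kcal/mol; the step told here lies inside that range.

The class's lesson for a further step: electronic barrier plus 10.7 kcal/mol for the barrier in free energy; a margin of 1.5 kcal/mol covered at least four in five counted steps.

Tried on this step: 7.2 kcal/mol and 10.7 kcal/mol add up to 17.9 kcal/mol; the calculation gives 17.7 kcal/mol: 0.2 kcal/mol off, inside the margin.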